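Let us begin with the groups around the reacting atoms in `O=C1CC[N+:2](=[CH2:8])[N-:7]1.c1ccc(C[C:5]#[CH:6])nc1>>O=C1CC[N:2]2[CH2:8][C:5](Cc3ccccn3)=[CH:6][N:7]12`. In the five-membered ring on the left, N2 carries the positive charge and holds the exocyclic methylene carbon C8 through a double bond. N7, its neighbour in the ring, carries the negative charge and is bonded to the ring carbonyl carbon. On the alkyne, C6 is the terminal carbon with its one hydrogen, and C5 bears a methylene group that leads to a pyridine ring. Two bonds must form, C8-C5 and N7-C6. C8-N2 drops to a single bond, and C5-C6, a triple bond on the left, is a double bond on the right.

As drawn, from left to right, this step is a 1,3-dipolar cycloaddition of an azomethine imine to an alkyne.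

What height should we write down for this step from the structures alone? The forecaster reasoned that the negative charge on N7 spreads into the ring carbonyl and that this raises the barrier. It reasoned that an alkyne should react less readily than an alkene because its pi system is less polarizable. The forecaster assumed that the pyridine-bearing group would do little to the triple bond since the two are not conjugated. For the overall energy, one would expect pi bonding to give way to two new sigma bonds. The forecaster reasoned that the charge separation of the dipole would be lost. It concluded that the step should be exothermic.

Now we need a convention. What follows is electronic energy at ωB97M-V/def2-TZVP on geometries from B3LYP-D3(BJ)/def2-SVP in the gas phase, with each barrier counted from the separated molecules, wherever nothing else is named.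

The calculation gives a 9.4 kcal/mol barrier at ωB97M-V/def2-TZVP//B3LYP-D3(BJ)/def2-SVP in the gas phase, in electronic energy, above the separated molecules. The blind forecast of 21.0 kcal/mol for the barrier in electronic energy above the separated molecules at ωB97M-V/def2-TZVP//B3LYP-D3(BJ)/def2-SVP in the gas phase came out 11.6 kcal/mol too high.

We can now climb a ladder of energies from that bare value. The next rung is an 11.0 kcal/mol barrier at ωB97M-V/def2-TZVP//B3LYP-D3(BJ)/def2-SVP in the gas phase, in electronic energy with zero-point energy, above the separated molecules. Then comes a 10.4 kcal/mol barrier at ωB97M-V/def2-TZVP//B3LYP-D3(BJ)/def2-SVP in the gas phase, in enthalpy, above the separated molecules. The free energy of activation is the difference in Gibbs energy between the saddle point and the separated starting molecules, the quantity that transition-state theory ties to the rate. Our board now shows a 24.4 kcal/mol barrier at ωB97M-V/def2-TZVP//B3LYP-D3(BJ)/def2-SVP in the gas phase, in free energy (harmonic, 1 atm), above the separated molecules. Another treatment of the low modes brings us to a 25.0 kcal/mol barrier at ωB97M-V/def2-TZVP//B3LYP-D3(BJ)/def2-SVP in the gas phase, in free energy (low modes after Grimme, 1 atm), above the separated molecules. Moving the standard state gives a 22.5 kcal/mol barrier at ωB97M-V/def2-TZVP//B3LYP-D3(BJ)/def2-SVP in the gas phase, in free energy (harmonic, 1 M), above the separated molecules. With both changes we reach a 23.1 kcal/mol barrier at ωB97M-V/def2-TZVP//B3LYP-D3(BJ)/def2-SVP in the gas phase, in free energy (low modes after Grimme, 1 M), above the separated molecules.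

Now the level of theory. One set of structures, the saddle point and the minima on both sides as optimised at B3LYP-D3(BJ)/def2-SVP, gives a barrier in electronic energy above the separated molecules in the gas phase of 4.5 kcal/mol at B3LYP-D3(BJ)/def2-SVP, 11.0 kcal/mol at M06-2X/def2-TZVP, 7.3 kcal/mol at PBE0-D3(BJ)/def2-TZVP, 9.2 kcal/mol at ωB97X-D/6-311+G(d,p) and 9.4 kcal/mol at ωB97M-V/def2-TZVP. Take each gap in turn: with B3LYP-D3(BJ)/def2-SVP as the reference, M06-2X/def2-TZVP//B3LYP-D3(BJ)/def2-SVP gives a barrier, counted from the separated molecules, that is 6.5 kcal/mol higher, in electronic energy in the gas phase. Next on the board, with B3LYP-D3(BJ)/def2-SVP as the reference, ωB97X-D/6-311+G(d,p)//B3LYP-D3(BJ)/def2-SVP gives a barrier, counted from the separated molecules, that is 4.7 kcal/mol higher, in electronic energy in the gas phase. Finally, with B3LYP-D3(BJ)/def2-SVP as the reference, PBE0-D3(BJ)/def2-TZVP//B3LYP-D3(BJ)/def2-SVP gives a barrier, counted from the separated molecules, that is 2.8 kcal/mol higher, in electronic energy in the gas phase.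

The surrounding medium enters the picture at this point. Going from the gas phase to a conductor-like polarizable continuum model of toluene at B3LYP-D3(BJ)/def2-SVP, in electronic energy, raises the barrier, counted from the separated molecules, by 3.1 kcal/mol, and going from the gas phase to the SMD (solvation model based on density) continuum model of toluene at B3LYP-D3(BJ)/def2-SVP, in electronic energy, raises the barrier, counted from the separated molecules, by 2.5 kcal/mol. Beside that pair we write a second: going from the gas phase to a conductor-like polarizable continuum model of acetonitrile at B3LYP-D3(BJ)/def2-SVP, in electronic energy, raises the barrier, counted from the separated molecules, by 6.0 kcal/mol, and going from the gas phase to the SMD (solvation model based on density) continuum model of acetonitrile at B3LYP-D3(BJ)/def2-SVP, in electronic energy, raises the barrier, counted from the separated molecules, by 5.5 kcal/mol.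

That leaves the place where the step leads. The path ends with a reaction energy of -50.5 kcal/mol at ωB97M-V/def2-TZVP//B3LYP-D3(BJ)/def2-SVP in the gas phase, in electronic energy, between the minima at the two ends of the path. The board also holds a reaction energy of -51.5 kcal/mol at B3LYP-D3(BJ)/def2-SVP in the gas phase, in electronic energy, between the minima at the two ends of the path. We add a reaction energy of -58.9 kcal/mol at ωB97M-V/def2-TZVP//B3LYP-D3(BJ)/def2-SVP in the gas phase, in electronic energy, between the separate, relaxed molecules of the two sides. The blind forecast of -52.0 kcal/mol for the reaction energy in electronic energy between the separate, relaxed molecules of the two sides at ωB97M-V/def2-TZVP//B3LYP-D3(BJ)/def2-SVP in the gas phase came out 6.9 kcal/mol too high.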